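`c1cc([C:1]([CH:10]=[C:6]=[O:7])=[O:9])ccn1.CO[C:4]#[CH:3]`

You have two bonds to make here, O9-C4 and C6-C3, and you can find both in the reaction as drawn: `c1cc([C:1]([CH:10]=[C:6]=[O:7])=[O:9])ccn1.CO[C:4]#[CH:3]>>CO[c:4]1[o:9][c:1](-c2ccncc2)[cH:10][c:6](=[O:7])[cH:3]1`. The step drawn here, read from left to right, is a [4+2] cycloaddition of an alpha-oxoketene with an alkyne to a 4H-pyran-4-one.

Take the partners one at a time. What is the left-hand molecule, `[O:7]=[C:6]=[CH:10][C:1](=[O:9])c1ccncc1`? Start at its ketene end, the atoms C10, C6 and O7. C6 stands between a double bond to C10 and a double bond to O7. C10 carries one hydrogen and is joined by a single bond to C1. C1 is a carbonyl carbon: it holds O9 by a double bond, and its third neighbour is a pyridine ring, attached through the ring carbon opposite the nitrogen. Follow the chain and you get O9, C1, C10, C6, with O9 and C6 at its two ends.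

And the right-hand molecule, `[CH:3]#[C:4]OC`? It is an alkyne with the triple bond C4-C3. C4 carries a methoxy group, attached through its oxygen. C3 is the terminal carbon and carries a hydrogen.

Which end of the alkyne goes where? O9 takes C4, the carbon with the methoxy group, and C6 takes C3, the carbon with the hydrogen. Now read the product, `CO[c:4]1[cH:3][c:6](=[O:7])[cH:10][c:1](-c2ccncc2)[o:9]1`, round its new ring: O9, C1, C10, C6, C3, C4, and back to O9. That new ring is six-membered.

What must happen to the bonds already there? C1-C10 rises to a double bond. O9-C1 drops to a single bond, and C10-C6 drops to a single bond as well. The triple bond C4-C3 is drawn as a double bond in the product. O7 stays on C6 as a carbonyl oxygen, drawn with a double bond on both sides of the arrow.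

And the neighbours of the reacting atoms in the product? C1 keeps its pyridine ring, and C4 keeps its methoxy group, with O9 now joined to both of these carbons. C10 and C3 each keep their hydrogen, and they flank C6, which now has three neighbours: C10, C3 and O7.

Counted from the complex of the two partners, the energies are electronic, at B3LYP-D3(BJ)/def2-SVP in the gas phase; how far a bond has come is measured by the share made of its change in Wiberg bond order from end to end of the path. The barrier comes to 8.7 kcal/mol, the reaction energy to -68.4 kcal/mol. The saddle point has O9-C4 at 2.67 Å (bond order 0.02) and C6-C3 at 2.12 Å (bond order 0.29). There the two forming bonds have come 14% of their way on the mean; in its class, 244 steps computed alike, the median is 24% and eight of ten lie between 15% and 27%: this step lies at the lower edge of that span, within a point of its end. Halved at the median of their reaction energies, -58.4 kcal/mol, these steps show a median of 23% at the saddle points of the more downhill half and of 25% in the other half: in this class the bonds have come less far at the saddle points of the more downhill steps; this step is of the more downhill half. Its class beside two others computed alike, in the order of their median reaction energies; each gives that median and the median of how far the bonds have come at the saddle points: this step's own class, 244 steps: -58.4 kcal/mol, 24%; 202 steps of the kind a 1,3-dipolar cycloaddition of an azimine to an alkene: -29.3 kcal/mol, 39%; 167 steps of the kind a [2+2] cycloreversion of a beta-lactone to a ketene and a carbonyl compound: +25.3 kcal/mol, 62%. In 0 of every 100 steps of this step's class the bond that stands in O9-C4's place is further along at the saddle point than the one in C6-C3's, in 67 the other way round; in 33 the two are level or no call can be made; in this step C6-C3 is the further along. On a next step of this step's class allow for 9 points to either side of the class's median: eight of ten or more of its steps lie within that; less far the more downhill that next step is.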